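Groups at the reacting atoms, straight off the drawing: `C/[N+:9]([CH2-:7])=[CH:3]\C#N.CN(C)[CH:6]=[CH2:8]>>CN(C)[C@@H:6]1[C@@H:3](C#N)[N:9](C)[CH2:7][CH2:8]1`. In the ylide partner, `C/[N+:9]([CH2-:7])=[CH:3]\C#N`, the cyano group sits on C3, which also carries one hydrogen and is double-bonded to N9. N9 bears a methyl group and the formal plus charge. C7 is a bare methylene end with the formal minus charge, joined to N9 by a single bond as drawn. So the three-atom unit runs C3, N9, C7: a cyano group on one end, a methyl group on the central nitrogen, and nothing but hydrogens on the other end. The alkene partner, `CN(C)[CH:6]=[CH2:8]`, has two reacting carbons. C6 bears a dimethylamino group and one hydrogen. C8 is a bare methylene end, double-bonded to C6.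

The step drawn here, read from left to right, is a 1,3-dipolar cycloaddition of an azomethine ylide to an alkene.

Now the bonds, atom by atom. C3-C6 forms, and it joins the carbon with the cyano group to the carbon with the dimethylamino group. C7-C8 forms, and it joins the two bare methylene ends. Two bonds form, then, and both are carbon-carbon bonds. C6-C8 drops to a single bond. No hydrogen moves anywhere in this step, and no substituent leaves its atom.

The product is `CN(C)[C@@H:6]1[C@@H:3](C#N)[N:9](C)[CH2:7][CH2:8]1`. Walking round it from N9 goes to C3, on to C6, on to C8, on to C7 and back to N9, so the drawn product has a five-membered ring with one nitrogen in it. The cyano group is still on C3 and the dimethylamino group is still on C6, so these two groups now stand on neighbouring ring carbons. The methyl group is still on N9, which now has three single bonds and carries no formal charge. C7 and C8 are the two ring methylene groups, side by side. C3 and C6 each keep one hydrogen, and both are drawn as stereocentres. The product carries no formal charges at all.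

The saddle point of this step has the exo shape, and the path runs from it down to both ends. How far have C3-C6 and C7-C8 come at that saddle point, and where does this step stand among its like?

At B3LYP-D3(BJ)/def2-SVP in the gas phase: electronic energies, counted from the complex of the two partners; a bond's progress is the share made of its change in Wiberg bond order between the path's two ends. 7.8 kcal/mol up to the saddle point, -36.9 kcal/mol from end to end of the path. At the saddle point C3-C6 measures 2.69 Å (bond order 0.18) and C7-C8 measures 2.22 Å (bond order 0.36). On the mean the two forming bonds have come 28% of their way at the saddle point; the 258 steps of its class computed alike show a median of 27%, eight of ten between 20% and 30%: this step lies inside that span. Halved at the median of their reaction energies, -43.0 kcal/mol, these steps show a median of 26% at the saddle points of the more downhill half and of 27% in the other half: within a point of each other: in this class the two halves do not part; this step is of the less downhill half. Three classes computed alike, in the order of their median reaction energies, each with that median and with the median of how far the bonds have come at its saddle points: this step's own class, 258 steps: -43.0 kcal/mol, 27%; 342 steps of the kind a [2+2] cycloaddition of a ketene with a carbonyl compound to a beta-lactone: -30.7 kcal/mol, 34%; 42 steps of the kind a Chugaev elimination: +2.6 kcal/mol, 45%. In this step's class the bonds have come within 7 points of the class's median in eight of ten or more of the steps: so much to allow for on a next step of the class. For steps of this kind the more reliable ωB97M-V/def2-TZVP puts the reaction energy about 9 kcal/mol lower than B3LYP-D3(BJ)/def2-SVP does, which would make it about -46 kcal/mol for this step. At ωB97M-V/def2-TZVP the median reaction energy for this step's class would be about -52 kcal/mol in place of -43.0 kcal/mol.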